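What can be read off the drawing before any number is asked for? The reactant `CC(C)(C)O[C@H:2]1[CH:5]=[CH:4][CH:8]=[CH:9]1` is a five-membered carbon ring. C2 is its one saturated carbon. It bears the hydrogen H2 and the oxygen of a tert-butoxy group, and its ring neighbours are C5 and C9. The remaining ring atoms carry one hydrogen each and are drawn as two double bonds, C5-C4 and C8-C9. In the product `CC(C)(C)O[C:2]1=[CH:5][CH:4]=[CH:8][CH2:9]1` the hydrogen sits on C9 and the tert-butoxy group stands on a doubly bonded carbon. So H2-C2 breaks and H2-C9 forms. C2-C5 rises to a double bond, as does C4-C8. C5-C4 drops to a single bond, and C8-C9 drops to a single bond too.

What would one expect from these structures alone? The forecaster reasoned that the hydrogen already stands close to the carbon that receives it. It reasoned that the oxygen substituent on the carbon of origin should weaken the bond to be broken, so the climb should come out somewhat reduced. The forecaster pictured a hydrogen bridging both carbons at the top, and it concluded that neither bond change would precede the other. It expected a single passage through one transition state. The forecaster judged that the ring should fix the position of the bridging hydrogen, so the top should lie midway between the two ends.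

Before a height can be quoted, it has to be known what is being counted and from where: the level is B3LYP-D3(BJ)/def2-SVP in the gas phase and the energies are given in electronic energy, unless something else is named; a barrier is counted from the minimum at the reactant end of the path. It also has to be known what a bond order means in what follows: the bond orders are of Wiberg's kind, in the IAO basis and the charges are IAO charges.

Now the path, from the reactant end. Where does H2 stand between its two carbons near the start of the stretch? 8% into the stretch of the path in which the bonds change, the electronic energy at B3LYP-D3(BJ)/def2-SVP in the gas phase stands at 8.6 kcal/mol above the minimum at the reactant end of the path; H2-C9 is 1.78 Å long (bond order 0.06), H2-C2 is 1.13 Å long (0.80).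

The next thing to know is where the top lies. In the calculation, the transition state comes at 47% of the stretch of the path in which the bonds change. How do the two bonds to H2 compare there? H2-C2 and H2-C9 are about equally far along at the transition state.

How high is the top? The path's own summit corresponds to a 21.5 kcal/mol barrier in electronic energy above the minimum at the reactant end of the path at B3LYP-D3(BJ)/def2-SVP in the gas phase. A sceptic asks whether a second functional on the same geometry gives another answer, and the single-point energy yields a 21.7 kcal/mol barrier in electronic energy above the minimum at the reactant end of the path at ωB97M-V/def2-TZVP//B3LYP-D3(BJ)/def2-SVP in the gas phase.

Beyond the top, the same two distances are the thing to watch, now close to the product end. 96% into the stretch of the path in which the bonds change, the electronic energy at B3LYP-D3(BJ)/def2-SVP in the gas phase stands at 0.9 kcal/mol above the minimum at the reactant end of the path; H2-C9 is 1.13 Å long (bond order 0.85), H2-C2 is 1.85 Å long (0.04).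

What became of the forecast? On the height, the blind forecast of 23.0 kcal/mol for the barrier in electronic energy above the minimum at the reactant end of the path at B3LYP-D3(BJ)/def2-SVP in the gas phase came out 1.5 kcal/mol too high, which counts as a hit. The blind forecast that the path would run in one stage holds: the path has a single stage. As to where the top sits, the forecast that the transition state would be central holds: judged by how far the bond changes have come, the transition state is central. Concerning the sequence of H2-C2 and H2-C9: the forecast that the two bonds would change together along the path is left without a verdict here.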